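Student: When `CCCC(=O)C(N)(O)O` falls apart into `NC(O)(O)C=O` and `C=CC`, where on the path does each bond change, and how high is the barrier?

Start with what the drawing shows. In `C[CH2:4][CH2:9][C:2](=O)C(N)(O)O` the carbonyl carbon C2 has two carbon neighbours. On one side stands a carbon that carries an amino group and two hydroxyl groups. On the other side stands the methylene carbon C9. C9 is joined to C4, and C4 carries the hydrogen H4 and a methyl group. The products tell us what must happen. The bond C9-C2 breaks. The bond C4-H4 breaks. A new bond C2-H4 forms, which turns C2 into an aldehyde carbon. C9-C4 rises to a double bond, and that gives the alkene. The atoms C4, C9, C2 and H4 make up a ring of four atoms at the transition state.

What would one expect from the structures alone? The forecaster reasoned that a hydrogen handed across a ring of four atoms while a carbon-carbon bond is cleaved should be an awkward and costly move. It thought that the carbonyl group, the amino and hydroxyl groups and the methyl group on C4 would not take that cost away, so a high barrier was expected. The forecaster pictured the hydrogen letting go of C4 before being taken up by C2, with the capture expected behind the saddle point. It reasoned that the transition state should therefore lie late. The forecaster assumed a single passage, in which no intermediate would appear.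

Now follow the path itself. Two conventions come at the start: what follows is electronic energy at B3LYP-D3(BJ)/def2-SVP in the gas phase wherever nothing else is named, with each barrier counted from the minimum at the reactant end of the path, and the charges are IAO charges and the bond orders are of Wiberg's kind, in the IAO basis.

Look at the top of the climb and ask where H4 stands between its two carbons, and what has become of the carbon-carbon bond. There, 37% into the stretch of the path in which the bonds change, the electronic energy at B3LYP-D3(BJ)/def2-SVP in the gas phase stands at 71.0 kcal/mol above the minimum at the reactant end of the path; C2-H4 is 1.18 Å long (bond order 0.72), C4-H4 is 1.84 Å long (0.15), C9-C2 is 1.62 Å long (0.79). If the forecaster meant that the capture would come only after the saddle point, that guess does not hold: C2-H4 is already largely formed at the top. The height of this point is the barrier of the step: the calculation gives a barrier of 71.0 kcal/mol in electronic energy above the minimum at the reactant end of the path at B3LYP-D3(BJ)/def2-SVP in the gas phase. On the same geometries, the second method yields a barrier of 73.0 kcal/mol in electronic energy above the minimum at the reactant end of the path at ωB97M-V/def2-TZVP//B3LYP-D3(BJ)/def2-SVP in the gas phase. On the height, the blind forecast of 72.0 kcal/mol for the barrier in electronic energy above the minimum at the reactant end of the path at B3LYP-D3(BJ)/def2-SVP in the gas phase was 1.0 kcal/mol too high, which counts as a hit.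

Where in the course of the bond changes is this top? The blind forecast that the transition state would be late holds: judged by how far the bond changes have come, the transition state is late.

Next, the sequence. For the hydrogen and the heavy-atom bond, along the path C2-H4 changes before C9-C2. Between the two bonds to H4 the matter is this: the blind forecast that C4-H4 would change before C2-H4 along the path stays open: the calculation does not settle it.

Does anything interrupt the passage? The forecast that the path would run in one stage holds: along the path the bonds change in one stage.

Finally, go to the product end and look at the distance between C9 and C2 and at what remains between C4 and H4. In the computed path, 96% into the stretch of the path in which the bonds change, the electronic energy at B3LYP-D3(BJ)/def2-SVP in the gas phase stands at 50.9 kcal/mol above the minimum at the reactant end of the path; C2-H4 is 1.11 Å long (bond order 0.88), C4-H4 is 2.27 Å long (0.00), C9-C2 is 2.27 Å long (0.15).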